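`C[C:3]#[N+:4][CH2-:7].C[C:9](C)=[CH:5]C(F)(F)F>>C[C:3]1=[N:4][CH2:7][C:9](C)(C)[C@@H:5]1C(F)(F)F`

`C[C:3]#[N+:4][CH2-:7].C[C:9](C)=[CH:5]C(=O)C(F)(F)F>>C[C:3]1=[N:4][CH2:7][C:9](C)(C)[C@@H:5]1C(=O)C(F)(F)F`

The pair shown is made of two reactions of a single class: each time, from left to right as drawn, a 1,3-dipolar cycloaddition of a nitrile ylide to an alkene.

The same nitrile ylide stands on the left-hand side of both the trifluoromethyl member and the trifluoroacetyl member: a methyl group on C3, then N4, then the methylene end C7, with a positive formal charge on N4 and a negative one on C7. Its partner in each is an alkene with the double bond C5-C9: C9 carries two methyl groups, and C5 carries one hydrogen and the group that differs. On the right-hand side of each stands a single molecule, a five-membered ring made of C3, N4, C7, C9 and C5, with no formal charges. Two bonds are new there: C3-C5 forms and C7-C9 forms. The double bond C5-C9 drops to a single bond, and the triple bond of the ylide is a double bond in the ring. The trifluoromethyl member has a trifluoromethyl group on C5, and the trifluoroacetyl member has a trifluoroacetyl group there. On each side the group sits directly on C5, an atom whose bonds change: on an alkene carbon at the left, and on a ring carbon bonded to C3 and C9 at the right. In the trifluoroacetyl group the atom joined to C5 is the carbonyl carbon; in the trifluoromethyl group it is the carbon bearing the three fluorines.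

One definition serves both members: right-hand side less left-hand side, taken between the separate, relaxed molecules of the two sides; lower means more negative or less positive, and a lower member is named only where the two differ by more than 1.0 kcal/mol; the four reaction energies are electronic energies, computed for the gas phase; at neither level is a structure relaxed again: reactants and products stand as optimised at B3LYP-D3(BJ)/def2-SVP.

At B3LYP-D3(BJ)/def2-SVP the trifluoromethyl member shows a reaction energy of -71.5 kcal/mol, the trifluoroacetyl member one of -64.7 kcal/mol: the trifluoromethyl member is lower in reaction energy by 6.8 kcal/mol.

At B3LYP-D3(BJ)/def2-TZVP, -64.1 kcal/mol is computed as the reaction energy of the trifluoromethyl member, -59.1 kcal/mol as that of the trifluoroacetyl member; the two differ by 5.0 kcal/mol, with the trifluoromethyl member the lower.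

The difference, the trifluoroacetyl member's reaction energy less the trifluoromethyl member's, is what a formal exchange would cost or give: the trifluoroacetyl member's reaction forwards together with the trifluoromethyl member's backwards.

As the level changes, the trifluoromethyl member's reaction energy shifts by +7.4 kcal/mol, the trifluoroacetyl member's by +5.6 kcal/mol; with its sign, the difference is +6.8 kcal/mol before and +5.0 kcal/mol after the change, 1.8 kcal/mol apart.

From 315 reactions of this class 328 pairs were formed and counted: the median shift of a reaction energy is 5.0 kcal/mol in size, the median change of a difference 0.5 kcal/mol; eight in ten differences change by 1.1 kcal/mol or less; for the 225 pairs that can be ranked at B3LYP-D3(BJ)/def2-SVP, the ranking at B3LYP-D3(BJ)/def2-TZVP is the same in 195, reversed in none and too close to call in 30; this pair is one of the pairs counted for the class.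

For one more pair from the class, the difference at B3LYP-D3(BJ)/def2-TZVP can be put equal to the one at B3LYP-D3(BJ)/def2-SVP, a rule that is off by 1.1 kcal/mol or less eight times out of ten; the lower member stays the lower in 195 of 225 pairs that can be ranked; single reaction energies are shifted at least twice as much, 5.0 kcal/mol against 0.5 kcal/mol in the median; the counts compare one setting with the other and give no verdict on either level.

The rule, applied to this pair, misses by 1.8 kcal/mol, outside the 1.1 kcal/mol allowed; the trifluoromethyl member stays the lower member, at B3LYP-D3(BJ)/def2-SVP and at B3LYP-D3(BJ)/def2-TZVP.

How often such an estimate holds was counted on some computed cases of the class; for further cases it may hold less often.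

The reaction energies are better taken from ωB97M-V/def2-TZVP, which on the same geometries gives -77.4 kcal/mol for the trifluoromethyl member and -72.9 kcal/mol for the trifluoroacetyl member.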